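In `FC(F)(F)OC[C:4]#[CH:5].Cl[B:8](Cl)[Cl:3]>>FC(F)(F)OC/[C:4](=[CH:5]/[B:8](Cl)Cl)[Cl:3]` two bonds have to be made, C5-B8 and C4-Cl3, and one has to be broken, B8-Cl3. The step drawn here, read from left to right, is a haloboration of an alkyne, boron and the halogen adding to one side over four centres.

What does each molecule bring to these bonds? One molecule, `[CH:5]#[C:4]COC(F)(F)F`, is a terminal alkyne: C4 and C5 are joined by a triple bond, C5 carries one hydrogen, and C4 carries a methylene group whose oxygen holds a trifluoromethyl group. The other, `Cl[B:8](Cl)[Cl:3]`, is boron trichloride, in which B8 carries three chlorine atoms, Cl3 among them.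

What does each reacting atom bear in the product? In `FC(F)(F)OC/[C:4]([Cl:3])=[CH:5]/[B:8](Cl)Cl`, C5 holds a hydrogen and B8, which now has two chlorine atoms, while C4 holds Cl3 and the methylene group. The link between C4 and C5 is drawn as a double bond, with B8 and Cl3 cis across it.

Gas phase, electronic energies, barriers from the separated molecules; the geometries come from B3LYP-D3(BJ)/def2-SVP. Between M06-2X/def2-TZVP and ωB97M-V/def2-TZVP this step's barrier moves by -2.4 kcal/mol: from 20.3 kcal/mol to 17.9 kcal/mol. The median move among 87 steps of its class computed alike is -2.5 kcal/mol; eight of ten moves range from -3.2 kcal/mol to -1.9 kcal/mol: this step lies inside that span. For a next step computed alike expect the barrier at ωB97M-V/def2-TZVP within 0.7 kcal/mol of its barrier at M06-2X/def2-TZVP plus the class's median: in eight of ten cases or more a counted step stayed within the allowance. With no median added, this step's two barriers, 20.3 kcal/mol and 17.9 kcal/mol, are 2.4 kcal/mol apart; the sum comes to 17.8 kcal/mol with the median, 0.1 kcal/mol away: within the allowance. The 87 steps counted include this step.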